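`N#C[C:1]#[N+:8][O-:5].N#C[C:6]1=[CH:2]CCC1=O>>N#C[C:1]1=[N:8][O:5][C@:6]2(C#N)C(=O)CC[C@H:2]12`

`N#C[C:1]#[N+:8][O-:5].C[C:6]1=[CH:2]CCC1=O>>C[C@@:6]12C(=O)CC[C@@H:2]1[C:1](C#N)=[N:8][O:5]2`

The pair shown is made of two reactions of a single class: from left to right as drawn, a 1,3-dipolar cycloaddition of a nitrile oxide to an alkene each time.

Same in both: the left-hand side holds one and the same nitrile oxide, a chain running from a cyano group on C1 through N8 to O5, with a formal plus on N8 and a formal minus on O5. Its partner each time is a five-membered ring ketone with the C2-C6 double bond in the ring; C6 is attached to the carbonyl carbon, and C2 carries a hydrogen. The right-hand side of each member is one neutral bicyclic molecule. Two bonds form, C1-C2 and O5-C6, in both members alike. They close a new five-membered ring of C1, N8, O5, C6 and C2, which shares C2-C6 with the ketone ring. No pair of atoms loses its connection. C2-C6 drops to a single bond, and C1-N8 drops to a double bond. The one changed group stands on C6: a cyano group in the cyano member, a methyl group in the methyl member. On the left, it sits directly on an alkene carbon, C6. On the right, it is on that same atom, now bonded to O5, C2, the carbonyl carbon and the group.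

The four reaction energies are electronic energies, computed for the gas phase; either member's reaction energy is a difference between the separate, relaxed molecules of the two sides: right-hand side less left-hand side; reaction energies are ranked with their signs, the more negative being the lower, and not ranked at 1.0 kcal/mol or less apart; reactants and products keep the structures optimised at B3LYP-D3(BJ)/def2-SVP, at whichever level their energy is computed.

At B3LYP-D3(BJ)/def2-SVP, -27.3 kcal/mol is computed as the reaction energy of the cyano member, -36.4 kcal/mol as that of the methyl member; the two differ by 9.1 kcal/mol, with the methyl member the lower.

The cyano member has a reaction energy of -24.1 kcal/mol at B3LYP-D3(BJ)/def2-TZVP, the methyl member one of -32.8 kcal/mol; the difference comes to 8.7 kcal/mol, and the lower value belongs to the methyl member.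

On paper, the methyl member's reaction forwards and the cyano member's backwards add up to an exchange, whose energy is the methyl member's reaction energy less the cyano member's.

On going from B3LYP-D3(BJ)/def2-SVP to B3LYP-D3(BJ)/def2-TZVP the reaction energy of the cyano member shifts by +3.2 kcal/mol, the one of the methyl member by +3.6 kcal/mol; the difference was -9.1 kcal/mol and becomes -8.7 kcal/mol: a change of 0.4 kcal/mol.

For this class the count runs over 865 pairs, which draw on 961 reactions: the median sizes are 4.4 kcal/mol for the shift of a reaction energy and 0.5 kcal/mol for the change of a difference; in eight pairs out of ten the change stays at 0.9 kcal/mol or less; of 624 pairs with a lower member at B3LYP-D3(BJ)/def2-SVP, that member is still the lower at B3LYP-D3(BJ)/def2-TZVP in 541, the other one in none, and the call is too close in 83; that count includes this pair.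

Given a further pair from this class, no correction is applied: the difference at B3LYP-D3(BJ)/def2-SVP is taken over at B3LYP-D3(BJ)/def2-TZVP, and eight times out of ten that misses by 0.9 kcal/mol or less; in 541 of the 624 ranked pairs the lower member stays the same; one reaction energy alone shifts by 4.4 kcal/mol in the median, at least double the 0.5 kcal/mol of a difference; the counts compare one setting with the other and give no verdict on either level.

This pair: a change of 0.4 kcal/mol in the difference, within the 0.9 kcal/mol that covers eight pairs in ten; the ranking is the same both times: the methyl member lies lower at B3LYP-D3(BJ)/def2-SVP and at B3LYP-D3(BJ)/def2-TZVP.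

How often such an estimate holds was counted on some computed cases of the class; for further cases it may hold less often.

The reaction energies are better taken from ωB97M-V/def2-TZVP, which on the same geometries gives -38.5 kcal/mol for the cyano member and -46.8 kcal/mol for the methyl member.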